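In `C[C:3]1=[C:7](Br)[O:1][C:8](=[O:10])[C:6]1=[O:2]>>C[C:3]([C:7](Br)=[O:1])=[C:6]=[O:2].[C-:8]#[O+:10]` two bonds have to be broken, O1-C8 and C8-C6. As drawn, from left to right, this step is a loss of carbon monoxide from a furan-2,3-dione to an alpha-oxoketene.

What is the starting molecule? It is a five-membered ring of C3, C7, O1, C8 and C6, with O1 as its one ring oxygen. C3 bears a methyl group and is joined by a double bond to C7. C7 bears the bromine and is bonded to O1. C8 is a carbonyl carbon, double-bonded to O10, and lies between O1 and C6. C6 is a second carbonyl carbon, double-bonded to O2, and it closes the ring to C3. The two carbonyl carbons are neighbours in the ring.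

What leaves the ring? C8 is held there by two bonds, one to O1 and one to C6. Both are lost in the same step, and C8 departs with O10 as carbon monoxide, `[C-:8]#[O+:10]`. C8-O10 rises to a triple bond.

What becomes of the remaining atoms? They form the open chain `C[C:3](=[C:6]=[O:2])[C:7](=[O:1])Br`. O1-C7 rises to a double bond, C3-C7 drops to a single bond, and C6-C3 rises to a double bond. C6-O2 is drawn double on both sides. C6 is now the ketene carbon between C3 and O2, and C7 is a carbonyl carbon bearing the bromine.

Which groups stand apart from these changes? The methyl group stays on C3 and the bromine stays on C7, as drawn, and all hydrogens stay on the methyl carbon.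

Barriers from the reactant at its lowest located minimum, in electronic energy, in the gas phase, on geometries optimised at B3LYP-D3(BJ)/def2-SVP. -0.3 kcal/mol: by so much this step's barrier moves from B3LYP/def2-SVP, 21.9 kcal/mol, to B3LYP-D3(BJ)/def2-SVP, 21.6 kcal/mol. The 219 steps of its class computed alike show -0.5 kcal/mol in the median for that change, eight of ten between -1.0 kcal/mol and -0.2 kcal/mol: this step lies inside that span. A small median move, -0.5 kcal/mol: on a next step of this class computed alike allow for 0.5 kcal/mol around the barrier at B3LYP/def2-SVP with the median added: so near the sum came to the barrier at B3LYP-D3(BJ)/def2-SVP in eight of ten or more of these steps. For this step too the sum came within the allowance: 21.4 kcal/mol, 0.2 kcal/mol from its barrier at B3LYP-D3(BJ)/def2-SVP.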